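Take the ring of atoms in which the bonds change, and read it from the drawn reaction, `c1csc([C:2]#[N+:6][O-:8])c1.C/[CH:7]=[CH:4]/CC#N>>C[C@@H:7]1[C:2](c2cccs2)=[N:6][O:8][C@H:4]1CC#N`: at the saddle point the reacting atoms C2, N6, O8, C4 and C7 form a ring of five atoms. The step drawn here, read from left to right, is a 1,3-dipolar cycloaddition of a nitrile oxide to an alkene. On the left, C2 carries the thiophene ring and is bonded to N6, and N6 is bonded to O8; N6 bears the positive formal charge and O8 the negative one. The alkene partner has a methyl group on C7 and, on C4, a methylene carrying the cyano group. Two new bonds have to be made: C2-C7 forms and O8-C4 forms. C7-C4 drops to a single bond. In the drawn product, C2 and N6 are joined by a double bond.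

A synthetic chemist asks two things here. How high is the climb to that ring of five atoms, and how much does the figure depend on the level it is read at? The saddle point and the minima on both sides were optimised at B3LYP-D3(BJ)/def2-SVP in the gas phase; every other level here is a single point on those optimised structures. What follows is electronic energy at B3LYP-D3(BJ)/def2-SVP in the gas phase, with each barrier counted from the separated molecules, wherever nothing else is named. For this step, the calculation comes to a barrier of 7.0 kcal/mol in electronic energy above the separated molecules at B3LYP-D3(BJ)/def2-SVP in the gas phase.

Four other levels follow, one after another. The first of them gives the saddle point a barrier of 15.2 kcal/mol in electronic energy above the separated molecules at B3LYP/6-31G(d)//B3LYP-D3(BJ)/def2-SVP in the gas phase. The next two share a functional and differ in basis set. With the basis set of the optimisation, the saddle point carries a barrier of 7.4 kcal/mol in electronic energy above the separated molecules at PBE0-D3(BJ)/def2-SVP//B3LYP-D3(BJ)/def2-SVP in the gas phase. With the other basis set, it carries a barrier of 10.0 kcal/mol in electronic energy above the separated molecules at PBE0-D3(BJ)/def2-TZVP//B3LYP-D3(BJ)/def2-SVP in the gas phase. The last level brings a barrier of 11.0 kcal/mol in electronic energy above the separated molecules at ωB97X-D/def2-SVP//B3LYP-D3(BJ)/def2-SVP in the gas phase.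

Now the other end of the step: where does the product lie? The level of the optimisation assigns the step a -44.7 kcal/mol reaction energy in electronic energy between the separate, relaxed molecules of the two sides at B3LYP-D3(BJ)/def2-SVP in the gas phase. Next stands a -41.0 kcal/mol reaction energy in electronic energy between the separate, relaxed molecules of the two sides at B3LYP/6-31G(d)//B3LYP-D3(BJ)/def2-SVP in the gas phase. Then comes a -51.0 kcal/mol reaction energy in electronic energy between the separate, relaxed molecules of the two sides at PBE0-D3(BJ)/def2-SVP//B3LYP-D3(BJ)/def2-SVP in the gas phase. After it stands a -48.6 kcal/mol reaction energy in electronic energy between the separate, relaxed molecules of the two sides at PBE0-D3(BJ)/def2-TZVP//B3LYP-D3(BJ)/def2-SVP in the gas phase. The last of the five closes with a -51.4 kcal/mol reaction energy in electronic energy between the separate, relaxed molecules of the two sides at ωB97X-D/def2-SVP//B3LYP-D3(BJ)/def2-SVP in the gas phase.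

Back to the barriers, now each one set against the figure from the optimisation, in the same order. First, with B3LYP-D3(BJ)/def2-SVP as the reference, B3LYP/6-31G(d)//B3LYP-D3(BJ)/def2-SVP gives a barrier, counted from the separated molecules, that is 8.2 kcal/mol higher, in electronic energy in the gas phase. For the second level, with B3LYP-D3(BJ)/def2-SVP as the reference, PBE0-D3(BJ)/def2-SVP//B3LYP-D3(BJ)/def2-SVP moves the barrier, counted from the separated molecules, by no more than 0.4 kcal/mol, in electronic energy in the gas phase: the two values count as about the same. Then, with B3LYP-D3(BJ)/def2-SVP as the reference, PBE0-D3(BJ)/def2-TZVP//B3LYP-D3(BJ)/def2-SVP gives a barrier, counted from the separated molecules, that is 3.0 kcal/mol higher, in electronic energy in the gas phase. Finally, with B3LYP-D3(BJ)/def2-SVP as the reference, ωB97X-D/def2-SVP//B3LYP-D3(BJ)/def2-SVP gives a barrier, counted from the separated molecules, that is 4.0 kcal/mol higher, in electronic energy in the gas phase.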